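A: The forecaster thought of one thing on seeing `O=c1[nH]c(-c2[nH]c3ccccc3c2[CH:1]=[O:4])nc2ccccc12.O=C([C@@H]1CCC[N:7]1[C:2]1=[CH:6]CCCC1)[OH:10]>>O=C([C@@H]1CCC/[N+:7]1=[C:2]1/CCCC[C@H:6]1[C@@H:1](c1c(-c2nc3ccccc3c(=O)[nH]2)[nH]c2ccccc12)[OH:4])[O-:10]`: the aldehyde should be a weak electrophile.
B: What class of step is this?
A: Read left to right, the step is an addition of a proline enamine to an aldehyde.
B: Which bonds does it change?
A: C1-C6 forms between the formyl carbon and the enamine carbon. O4-H10 forms on the aldehyde oxygen, and H10-O10 breaks in the carboxylic acid of the proline unit. N7-C2 rises to a double bond, C2-C6 drops to a single bond, and O4-C1 drops to a single bond.
B: Back to the aldehyde. What made it weak in the forecaster's eyes?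
A: The forecaster reasoned that the indole nitrogen would donate through the ring into the carbonyl group. It argued that this would give the group vinylogous amide character. Attack at C1 should sacrifice that conjugation.
B: Any help from the heteroaryl group beside it?
A: The forecaster judged that the electron-poor heteroaryl group would help only slightly.
B: What barrier did it draw from that?
A: It expected a barrier above that of a simple aromatic or aliphatic aldehyde. It also assumed that the contact between the acid and O4 would have to be partly reorganised.
B: How did it place the proton?
A: The forecaster reasoned that an alcohol would be less acidic than a carboxylic acid. It concluded that H10 should move substantially only once O4 had gained considerable alkoxide character.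
B: And the carbon-carbon bond?
A: It expected a late transition state with that bond well advanced, because the electrophile should be poor.
B: Where would that leave H10?
A: O4 should be strongly basic there. The forecaster pictured H10 near the centre of the line from O4 to O10, slightly closer to O4. It expected H10-O10 to be stretched.
B: So to the calculation.
A: A neural network potential, OrbMol v2, supplied both geometries and energies. The zero is the complex of the two partners, the scale gas-phase free energy (298 K, 1 atm, low modes after Grimme), save where noted. Only one starting conformer was followed.
B: What does the step cost overall?
A: The calculation gives a reaction energy of 5.8 kcal/mol, between the minima at the two ends of the path.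
B: And how high is the barrier?
A: The step has a 15.7 kcal/mol barrier. The blind forecast of 17.0 kcal/mol for the barrier proved 1.3 kcal/mol too high.
B: Now the bonds at the transition state.
A: GFN2-xTB supplied the Wiberg bond orders. The optimised structure has C1-C6 measuring 1.95 Å at the transition state and C1-C6 with a bond order of 0.46.
B: And C1-C6 on the other side of the step?
A: Next comes C1-C6 measuring 1.59 Å at the product end of the path.
B: What of the bonds around the enamine nitrogen and the carbonyl group?
A: The transition state has C2-C6 with a bond order of 1.29 at the transition state and N7-C2 with a bond order of 1.41, beside O4-C1 with a bond order of 1.37.
B: What about the two bonds at the hydrogen?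
A: At H10 the transition state shows O4-H10 with a bond order of 0.18 and H10-O10 with a bond order of 0.64.
B: What distance does O4-H10 have?
A: The optimised structures give O4-H10 measuring 0.99 Å at the product end of the path and O4-H10 measuring 1.42 Å at the transition state. The forecast of 1.20 Å for O4-H10 proved 0.22 Å too short.
B: And H10-O10?
A: The calculation has H10-O10 measuring 0.98 Å at the reactant end of the path and H10-O10 measuring 1.05 Å at the transition state. The forecast of 1.22 Å for H10-O10 proved 0.17 Å too long. The potential learned to reproduce ωB97M-V/def2-TZVPD energies and forces. A fit to DFT on like steps lowered the energy of the saddle point by three tenths of a kcal/mol.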